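Which bonds change in this step, what sits at the reacting atoms, and how high is its barrier?

Let us read the two molecules as drawn: `C/[N+:4]([CH2-:2])=[CH:8]/C#N.O=C(C(F)(F)F)[CH:7]=[CH2:5]>>C[N:4]1[CH2:2][C@@H:7](C(=O)C(F)(F)F)[CH2:5][C@H:8]1C#N`. The step drawn here, read from left to right, is a 1,3-dipolar cycloaddition of an azomethine ylide to an alkene.

Take the ylide. Its three-atom core runs C2, N4, C8. C2 is a methylene end: it bears two hydrogens and the formal negative charge, and its one bond to a heavy atom goes to N4. N4, in the middle, bears the formal positive charge and a methyl group, and it is drawn with a double bond to C8. C8 bears one hydrogen and a cyano group. Of the two ends of the ylide, one carries no substituent and the other carries the cyano group.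

Now the alkene. C5 is its terminal methylene carbon, with two hydrogens and no other group. C7, across the double bond from it, bears one hydrogen and a carbonyl carbon, and that carbonyl carbon in turn bears a trifluoromethyl group. The alkene is a vinyl ketone, with the ketone group directly on C7.

Which atoms meet? C8-C5 forms, joining the cyano-bearing end of the ylide to the methylene end of the alkene. C2-C7 forms, joining the methylene end of the ylide to the alkene carbon that holds the ketone group. In the same step C5-C7 and N4-C8 each drop to a single bond.

The product holds a new five-membered ring of N4, C2, C7, C5 and C8, in which N4 is a neutral ring nitrogen with its methyl group. C7 bears the trifluoroacetyl group and C8 the cyano group, and each of these two carbons is a stereocentre, drawn with a defined configuration.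

Electronic energies in the gas phase, barriers from the complex of the two partners; both levels on geometries from B3LYP-D3(BJ)/def2-SVP. Counted from the separated molecules this step's barrier at B3LYP-D3(BJ)/def2-SVP is negative, -8.5 kcal/mol: the two first bind to a complex 9.7 kcal/mol below them, and the saddle point still lies below where they started; so the barriers here count from that complex. Keep basis-set superposition in mind: with a double-zeta basis, partners that sit close use each other's basis functions, so the complex and the saddle point both come out a few kcal/mol too low relative to the separated molecules. The barrier of this step: 1.2 kcal/mol at B3LYP-D3(BJ)/def2-SVP; 1.6 kcal/mol at ωB97M-V/def2-TZVP; the move, +0.4 kcal/mol. For that change the class's median is +1.5 kcal/mol over 308 steps computed alike; eight of ten lie between +0.4 kcal/mol and +2.5 kcal/mol; this step lies at the lower edge of that span. In eight of ten or more of these steps the class's median, added to the barrier at B3LYP-D3(BJ)/def2-SVP, gave the barrier at ωB97M-V/def2-TZVP to within 1.1 kcal/mol: on a next step of the class computed alike allow for that much. For this step too the sum came within the allowance: 2.7 kcal/mol, 1.1 kcal/mol from its barrier at ωB97M-V/def2-TZVP; with nothing added the two barriers lie 0.4 kcal/mol apart; this step is itself among the 308 steps counted.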